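Start with what sits on the reacting carbons. The diene `[CH2:5]=[CH:2]/[CH:4]=[CH:7]/F` has a fluorine on C7, one of its two ends, and two plain hydrogens on C5, the other end. The partner `[CH2:1]=[CH:6]C(=O)OC` has a methyl ester group on C6 and nothing but hydrogens on C1. The bonds C5-C6 and C7-C1 form, so a six-membered carbon ring closes. In the product `COC(=O)[C@@H:6]1[CH2:5][CH:2]=[CH:4][C@H:7](F)[CH2:1]1` the double bond that stays lies between C2 and C4, and the carbon with fluorine and the carbon with the ester are both joined to C1.

From the structures alone, the forecaster reasoned that electron density would flow from the diene into the alkene next to the ester. It thought that fluorine gives with one hand and pulls with the other, and that the diene should therefore be neither helped much nor shut down. The forecaster judged the orientation drawn here to be the poorer polarity pairing, and it expected a small extra cost for that. The endo shape and the s-cis arrangement of the ester carbonyl group against the reacting double bond beside it were expected to hand some of that cost back. For the energy of the whole reaction, the forecaster argued that trading two pi bonds for two sigma bonds should release a lot of energy. It also thought that moving fluorine from a trigonal to a saturated carbon would take some of that release away.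

Before any number, the convention: the level is ωB97M-V/def2-TZVP//B3LYP-D3(BJ)/def2-SVP in the gas phase and the energies are given in electronic energy, unless something else is named; a barrier is counted from the separated molecules. For the saddle point, whose reacting atoms form a ring of six, the calculation gives a barrier of 17.1 kcal/mol in electronic energy above the separated molecules at ωB97M-V/def2-TZVP//B3LYP-D3(BJ)/def2-SVP in the gas phase. The blind forecast of 21.5 kcal/mol for the barrier in electronic energy above the separated molecules at ωB97M-V/def2-TZVP//B3LYP-D3(BJ)/def2-SVP in the gas phase was 4.4 kcal/mol too high. As for the energy of the product side, the blind forecast of -36.0 kcal/mol for the reaction energy in electronic energy between the separate, relaxed molecules of the two sides at ωB97M-V/def2-TZVP//B3LYP-D3(BJ)/def2-SVP in the gas phase was 11.9 kcal/mol too high.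

That barrier is only one way of quoting this saddle point. Walking through the kinds of energy, going from electronic energy to electronic energy with zero-point energy at B3LYP-D3(BJ)/def2-SVP in the gas phase raises the barrier, counted from the separated molecules, by 1.8 kcal/mol. As for the enthalpy, going from electronic energy to enthalpy at B3LYP-D3(BJ)/def2-SVP in the gas phase moves the barrier, counted from the separated molecules, by 0.9 kcal/mol, which counts as about the same. The free energy comes next: going from electronic energy to free energy (harmonic, 1 atm) at B3LYP-D3(BJ)/def2-SVP in the gas phase raises the barrier, counted from the separated molecules, by 15.1 kcal/mol. With the soft vibrations handled the other way, going from electronic energy to free energy (low modes after Grimme, 1 atm) at B3LYP-D3(BJ)/def2-SVP in the gas phase raises the barrier, counted from the separated molecules, by 15.6 kcal/mol. The standard state of a free energy for dissolved species fixes every species at one mole per litre in place of the pressure of one atmosphere used for a gas. Quoted that way, this step has a barrier of 30.3 kcal/mol in free energy (harmonic, 1 M) above the separated molecules at ωB97M-V/def2-TZVP//B3LYP-D3(BJ)/def2-SVP in the gas phase.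

The method is the next choice: on the geometries optimised at B3LYP-D3(BJ)/def2-SVP, the saddle point's and those of the minima on both sides, the barrier in electronic energy above the separated molecules in the gas phase comes to 10.4 kcal/mol at B3LYP-D3(BJ)/def2-SVP, 14.6 kcal/mol at B3LYP-D3(BJ)/def2-TZVP, 12.5 kcal/mol at M06-2X/6-31G(d), 8.8 kcal/mol at PBE0-D3(BJ)/def2-SVP and 17.1 kcal/mol at ωB97M-V/def2-TZVP. Against the method that supplied the geometries, going from B3LYP-D3(BJ)/def2-SVP to B3LYP-D3(BJ)/def2-TZVP//B3LYP-D3(BJ)/def2-SVP, in electronic energy in the gas phase, raises the barrier, counted from the separated molecules, by 4.1 kcal/mol. A change of functional is another matter: going from B3LYP-D3(BJ)/def2-SVP to PBE0-D3(BJ)/def2-SVP//B3LYP-D3(BJ)/def2-SVP, in electronic energy in the gas phase, lowers the barrier, counted from the separated molecules, by 1.7 kcal/mol. Solvent models come last, and for the polar one, going from the gas phase to the SMD (solvation model based on density) continuum model of acetonitrile at B3LYP-D3(BJ)/def2-SVP, in electronic energy, moves the barrier, counted from the separated molecules, by 0.7 kcal/mol, which counts as about the same. For the other solvent, going from the gas phase to the SMD (solvation model based on density) continuum model of toluene at B3LYP-D3(BJ)/def2-SVP, in electronic energy, moves the barrier, counted from the separated molecules, by 0.3 kcal/mol, which counts as about the same.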